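In `C1CC1[C:8]([O:1][CH2:5][CH:3]=[CH2:4])=[S:6]>>C1CC1[C:8](=[O:1])[S:6][CH2:4][CH:3]=[CH2:5]`, a cyclopropyl group sits on C8, the carbon that carries both S6 and O1. The step drawn here, read from left to right, is a concerted [3,3] rearrangement of an O-allylic thiono compound to the S-allylic thiolo compound. In the reactant `[CH2:4]=[CH:3][CH2:5][O:1][C:8](=[S:6])C1CC1`, C8 is double-bonded to S6 and single-bonded to O1, and O1 carries an allyl chain: the methylene carbon C5, then C3 with one hydrogen, then the terminal methylene carbon C4, joined to C3 by a double bond. The bond S6-C4 forms and O1-C5 breaks. C8-O1 rises to a double bond, S6-C8 drops to a single bond, C5-C3 rises to a double bond and C3-C4 drops to a single bond. At the saddle point, O1, C5, C3, C4, S6 and C8 form a ring of six atoms in a boat shape. In the product `[CH2:5]=[CH:3][CH2:4][S:6][C:8](=[O:1])C1CC1`, S6 bears the allyl chain through C4, O1 is a carbonyl oxygen on C8, and C5 is the terminal methylene end. Geometries from B3LYP-D3(BJ)/def2-SVP; on them electronic energies in the gas phase, barriers from the reactant at its lowest located minimum. Between B3LYP/def2-SVP and B3LYP-D3(BJ)/def2-SVP this step's barrier moves by -1.6 kcal/mol: from 29.6 kcal/mol to 28.0 kcal/mol. In its class, 201 steps computed alike, the same change comes to -2.2 kcal/mol in the median and to between -3.5 kcal/mol and -1.0 kcal/mol in eight of ten: this step lies inside that span. The barrier at B3LYP-D3(BJ)/def2-SVP of a next step computed alike is estimated by its barrier at B3LYP/def2-SVP with the class's median added, give or take 1.3 kcal/mol: of the steps counted, eight of ten or more bear that out. If nothing is added, this step's barrier at B3LYP/def2-SVP is 1.6 kcal/mol off the one at B3LYP-D3(BJ)/def2-SVP; once the median is added the distance is 0.6 kcal/mol (the sum: 27.4 kcal/mol): within the allowance. This step is one of the 201 steps counted.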